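The bonds to be made and broken carry their atom labels in the reaction `C[CH:8](O)CC(N)[C:5](N)=[O:3]>>C[C:8]1(O)CC(N)[C:5]1(N)[OH:3]`. A carbon-carbon bond forms, a hydrogen-oxygen bond forms, a carbon-hydrogen bond breaks and a carbon-oxygen double bond becomes a single bond: this pattern the step shares with the other members of its class, steps that start from one molecule, all from two public data sets, all recomputed at one level. In the steps of one class the same bonds change and the same ones share an atom; the members have at most 10 non-hydrogen atoms. The reactant is an open chain of five carbons, with a primary amide at one end and a secondary alcohol near the other. C5 is the carbonyl carbon of the amide: it bears O3 as its double-bonded oxygen, an amino group, and a chain carbon that carries a second amino group. C8 is the alcohol carbon: it bears a hydroxyl group, a methyl group, H8 and a methylene group, and that methylene group links it to the amino-bearing carbon. H8 passes from C8 to O3: C8-H8 breaks and O3-H8 forms. C8-C5 forms between the two ends of this stretch of chain, and C5-O3 drops to a single bond. At the saddle point the reacting atoms C8, H8, O3 and C5 form a ring of four atoms. The product is a cyclobutane: the new C8-C5 bond closes a ring of four carbons through the methylene carbon and the amino-bearing carbon. C8 is now a ring carbon with a methyl and a hydroxyl group, and C5 a ring carbon with an amino group and a new hydroxyl group made of O3 and the former H8. The two barriers are taken from the minimum at the reactant end of the path; one level serves throughout, B3LYP-D3(BJ)/def2-SVP in the gas phase, for geometries and harmonic frequencies too; in this class one molecule passes through the saddle point. Vibrations keep half a quantum each even at absolute zero: the zero-point energy; its change on the way to the saddle point goes into the barrier. This step has an electronic barrier of 80.6 kcal/mol; with zero-point energy it stands at 77.3 kcal/mol: a correction of -3.3 kcal/mol. 96 steps counted for the class: a median correction of -3.5 kcal/mol, four in five between -4.5 kcal/mol and -2.6 kcal/mol; this step's correction lies inside that range. Taking 3.5 kcal/mol off the electronic barrier of each of these steps gave the one with zero-point energy to within 1.0 kcal/mol in at least four cases in five: the margin to keep. The rule's answer for this step is 77.1 kcal/mol, the calculated barrier 77.3 kcal/mol; they part by 0.2 kcal/mol: inside the margin.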